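Let us take stock of what the forecaster had to work with. It saw two drawn molecules, the drawn product, the list of bonds that change, and the method that would be used. It saw no energy, no distance and no bond order from the calculation. You are in the same position for the next few minutes.

What do the drawings tell you? To fix names, partner A is `[O:5]=[C:2]=[CH:9][C:4](=[O:1])Br`, which bears O1, C2, C4, O5 and C9, and partner B is `[O:3]=[CH:8]C(F)(F)F`, which bears O3 and C8. In partner A a ketene end, C9, C2 and O5, is joined through C9 to C4, and C4 carries a bromine and the doubly bonded O1. In partner B the aldehyde carbon C8 carries a trifluoromethyl group and the doubly bonded O3. The product is `[O:5]=[C:2]1[CH:9]=[C:4](Br)[O:1][C@H:8](C(F)(F)F)[O:3]1`, a six-membered ring. Two bonds close that ring: O1-C8 forms, and C2-O3 forms.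

How did the forecaster reason from there? The forecaster pictured an empty orbital on C2 lying in the plane of partner A, and it reasoned that a lone pair of O3 could reach that orbital directly. Bond making of this kind was expected to cost little energy and to develop the two new bonds unevenly. The forecaster argued that the bromine and the neighbouring carbonyl group should leave C2 short of electrons, so that the approach of O3 to C2 would be the leading interaction. The bond C2-O3 was therefore expected to be short at the transition state. The forecaster thought the trifluoromethyl group would help O1 close onto C8, but it reasoned that the same group should weaken O3 as a nucleophile and so push the barrier up somewhat. The bond O1-C8 was expected to stay long at the saddle point. Weighing a reactive partner A against a deactivated O3, the forecaster concluded that the climb from the encounter complex would be an easy one. With such a climb and one bond still open, the transition state was expected to lie on the early side.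

Now to the optimised saddle point. Is it a true one? It carries a single imaginary frequency of 255i cm-1. Where does O1 stand relative to C8? The geometry has an O1-C8 distance of 1.96 Å at the transition state. On this distance, the forecast of 2.30 Å for O1-C8 came out 0.34 Å too long. And the other new bond? Here the structure shows a C2-O3 distance of 1.94 Å. The forecast of 1.75 Å for C2-O3 came out 0.19 Å too short.

How far have the bonds come by then? A convention is needed for that: by bond order is meant the Wiberg bond order in the IAO basis, by charge the IAO charge, at B3LYP-D3(BJ)/def2-SVP. With it you find a bond order of 0.31 for O1-C8 at the transition state and a bond order of 0.31 for C2-O3. By both distance and bond order, then, the two new bonds have developed more evenly than the forecaster expected. Expressed as progress, on average the two forming bonds stand at 32% of their change in bond order. As for the place of the saddle point on the path, the blind forecast that the transition state would be early holds: the saddle point is early.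

That leaves the height of the climb. Another convention comes in here: barriers are counted from the complex of the two partners; unless something else is named they are given in electronic energy, in the gas phase, at ωB97M-V/def2-TZVP//B3LYP-D3(BJ)/def2-SVP. For the far side of the path the computed result is a reaction energy in electronic energy between the minima at the two ends of the path at ωB97M-V/def2-TZVP//B3LYP-D3(BJ)/def2-SVP in the gas phase that comes to -17.0 kcal/mol. For the climb itself the calculation finds an 11.2 kcal/mol barrier in electronic energy above the complex of the two partners at ωB97M-V/def2-TZVP//B3LYP-D3(BJ)/def2-SVP in the gas phase. Turning to the number you have been waiting for: the blind forecast of 11.0 kcal/mol for the barrier in electronic energy above the complex of the two partners at ωB97M-V/def2-TZVP//B3LYP-D3(BJ)/def2-SVP in the gas phase came out 0.2 kcal/mol too low, which counts as a hit.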